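`COC(OC)[C:5]1=[C:8](C#N)[C@@H:3]2O[C@H:7]1[CH:6]=[CH:9]2`

The bonds that have to be broken are C3-C9 and C7-C6, and the drawing shows no new bond between atoms that start apart: `COC(OC)[C:5]1=[C:8](C#N)[C@@H:3]2O[C@H:7]1[CH:6]=[CH:9]2>>COC(OC)[c:5]1[c:8](C#N)[cH:3]o[cH:7]1.[CH:9]#[CH:6]`. As drawn, from left to right, this step is a retro-Diels-Alder loss of an alkyne from a 7-oxanorbornadiene to a furan. The reactant `COC(OC)[C:5]1=[C:8](C#N)[C@H:3]2[CH:9]=[CH:6][C@@H:7]1O2` is a bicycle with C3 and C7 as its bridgeheads. Three bridges join these two atoms: the oxygen atom alone, the carbon pair C8 and C5, and the carbon pair C9 and C6. Read around its carbon atoms, the skeleton is a six-membered ring in the order C3, C8, C5, C7, C6, C9, and the oxygen spans that ring from C3 to C7, which gives two five-membered rings that share the oxygen. Each of the two carbon bridges holds a double bond, C8-C5 in one and C6-C9 in the other. The double bond C8-C5 carries both substituents: the cyano group stands on C8 and the dimethoxymethyl group on C5. The double bond C6-C9 carries one hydrogen on each carbon. C3 and C7 each bear one hydrogen and the bridging oxygen. The four carbon atoms at the two breaking bonds therefore bear no substituent of their own. The groups stand one bond away from them: the cyano-bearing C8 is bonded to C3, and the dimethoxymethyl-bearing C5 is bonded to C7. C3-C9 and C7-C6 are therefore two different bonds in the drawn structure. With both bonds broken, the pair C9 and C6 leaves as acetylene, `[CH:9]#[CH:6]`, in which C6-C9 is a triple bond with one hydrogen on each carbon. The atoms left behind, C3, C8, C5, C7 and the oxygen, make up the five-membered ring of the furan `COC(OC)[c:5]1[cH:7]o[cH:3][c:8]1C#N`. In the drawing of that ring with alternating bonds, C3-C8 rises to a double bond, C5-C7 rises to a double bond, and C8-C5 drops to a single bond. The oxygen stays bonded to C3 and C7, the cyano group stays on C8, and the dimethoxymethyl group stays on C5, so the two groups stand on neighbouring ring carbons of the furan. One molecule goes in and two come out, all in the same step. A bond's progress is the share made of its change in Wiberg bond order from end to end of the path; the energies, electronic, in the gas phase, at B3LYP-D3(BJ)/def2-SVP, count from the minimum at the reactant end of the path. The step has a barrier of 38.2 kcal/mol and a reaction energy of +10.8 kcal/mol. The saddle point in numbers: C3-C9 2.12 Å (bond order 0.41) and C7-C6 2.19 Å (bond order 0.37). 60%: so far, on the mean, the two breaking bonds have come at the saddle point; over 224 steps of the class, computed alike, the median is 60%, and the middle eight tenths run from 59% to 63%: this step lies at that median. Of these steps the half with a reaction energy of +11.2 kcal/mol or under has its saddle points at a median of 60%, the other half at 61%: within a point of each other: in this class the two halves do not part; this step is of the less uphill half. From class to class: of the 167 classes computed alike, the third whose median reaction energies are the most downhill (-107.9 kcal/mol to -35.0 kcal/mol) has its classes' saddle points at a median of 26%, the middle third 39%, the third at the uphill end (-7.8 kcal/mol to +38.4 kcal/mol) 51%; this step's class, at +11.2 kcal/mol, is of the last third; for related steps textbooks know this direction, the more downhill the earlier the saddle point, as the Hammond postulate. On a next step of this step's class allow for 3 points to either side of the class's median: eight of ten or more of its steps lie within that.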